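A: The forecaster had the structures in front of it, the two bonds that change, the level and the medium. It had no number of the calculation, neither an energy nor a length. The step it was shown is `c1c(Cl)ccc(N2C(CS[C@@H]2c2cc(F)ccc2)=O)c1[O-:5].C=C[CH2:7][Br:2]>>c1ccc(cc1F)[C@H]1SCC(N1c1ccc(cc1[O:5][CH2:7]C=C)Cl)=O.[Br-:2]`.

B: What can be read off the drawing?

A: The substrate carries a negative charge on O5, on a benzene ring that also bears a chlorine. That ring is attached through nitrogen to a further ring holding sulfur, a carbonyl group and a fluorophenyl group. In the allyl bromide, C7 bears Br2 and stands next to the vinyl group. O5-C7 forms and C7-Br2 breaks. As drawn, the step is a displacement of halide from an alkyl halide by an aryloxide.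

B: How would someone with only that reason toward a barrier?

A: The forecaster reasoned that an anion and a polar neutral partner would attract each other strongly. It expected the transition state to lie below the separated partners in electronic energy. It thought the free energy barrier would then come chiefly from the entropy cost of binding two species into one. It judged that the chlorine and the ring nitrogen substituent would weaken the nucleophile. The forecaster also reasoned that the vinyl group would help the displacement and that bromide would leave easily.

B: And the transition state?

A: The forecaster expected it to be somewhat early to central, with C7-Br2 stretched only moderately. It thought a delocalized aryloxide should need a somewhat closer approach than a hard alkoxide. That reasoning would put O5 fairly near C7.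

B: Now the numbers. What about energies?

A: OrbMol v2 (a neural network potential) yielded energies and coordinates. Values are gas-phase free energy (Grimme's treatment of low modes, 298 K, 1 atm), measured from the separated molecules, if nothing else is said.

B: What separates the two sides?

A: The calculation shows a reaction energy that comes to 0.5 kcal/mol between the separate, relaxed molecules of the two sides.

B: How high is the climb?

A: This step has a barrier that comes to 16.7 kcal/mol. The blind forecast of 6.0 kcal/mol for the barrier was 10.7 kcal/mol too low. The path started from a single initial conformer.

B: How do the three reacting atoms line up?

A: The optimised geometry puts O5-C7-Br2 at 165° in the transition structure. For the bonds, GFN2-xTB yielded both the charges and the Wiberg bond orders. The saddle point carries O5-C7 with a bond order of 0.28 in the transition state and C7-Br2 with a bond order of 0.47.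

B: Where does the charge go?

A: The substrate has given up charge at the transition state, and the allyl bromide has taken up charge at the saddle point.

B: Now the forming bond, in lengths.

A: The product shows O5-C7 at 1.43 Å at the path's end, and the saddle point shows O5-C7 measuring 2.05 Å in the transition state. The forecast of 2.03 Å for O5-C7 lay 0.02 Å too short.

B: And the breaking bond?

A: The reactants have C7-Br2 at 1.98 Å at the reactant end of the path, and the saddle point has a C7-Br2 separation of 2.48 Å in the transition structure. The guess of 2.32 Å for C7-Br2 ended up 0.16 Å too short. The potential approximates ωB97M-V in def2-TZVPD. In a polar solvent, which stabilises the halide ion, such an alkylation as a rule runs downhill; the uphill reaction energy holds for the gas phase.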